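I start with the drawing: `C[CH2:2][CH:9]=O.N[CH:1](N)N>>N[C:1](N)(N)[CH:9]=O.C[CH3:2]`. C1 carries three amino groups and the hydrogen H1. Nothing else sits on it. C9 is the carbonyl carbon of the aldehyde. It holds the oxygen and one hydrogen, and its third neighbour is C2. C2 is a methylene carbon with a methyl group on it.

Now the bonds. Two bonds break: C1-H1 and C2-C9. Two bonds form: C1-C9 and H1-C2. I check the bookkeeping. C9 goes from C2 to C1. H1 goes from C1 to C2. C1 keeps its three amino groups. C2 keeps its methyl group. The reacting atoms C1, H1, C2 and C9 form a ring of four atoms at the transition state.

Before any number I set down what a blind forecaster reasoned from these structures. The forecaster reasoned that two single bonds trading partners through a cycle would be an intrinsically disfavored way to move electrons. It expected the lack of a catalyst and a forbidden-type electron count to push the barrier up. The forecaster assumed that the push from the three amino groups would keep the barrier from climbing further.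

The forecaster reasoned, probably mistakenly, that the lone pairs of the amino groups would push electron density onto C1, a saturated carbon that its three nitrogens leave electron-poor. On that premise it expected C1 to behave as a carbanion-like nucleophile, a mistake, since those lone pairs stabilize a cation there, not a carbanion. It expected the carbonyl carbon C9 to be the electrophile. From that picture it expected C1-C9 to form well before anything else. The forecaster reasoned that C2 would leave C9 only once that bond was substantially made. It expected H1 to catch the departing C2 at once. It thought the breaking of C2-C9 and the shift of H1 should be coupled and should lag behind C1-C9. It pictured one saddle and a path in two recognizable stages.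

The forecaster reasoned that the costly part would be breaking an unactivated carbon-carbon bond to an alkyl group and moving a hydrogen onto a saturated carbon. It expected a transition state roughly midway in geometry, neither reactant-like nor product-like.

Now I turn to the calculation. I fix the terms. Unless something else is named, an energy here is an electronic energy at B3LYP-D3(BJ)/def2-SVP in the gas phase, and a barrier is counted from the complex of the two partners. By bond order is meant the Wiberg bond order in the IAO basis, by charge the IAO charge.

I follow the reaction from the reactant end toward the product end. I watch the four bonds of the ring. What do they look like on the climb? 50% into the stretch of the path in which the bonds change, the electronic energy at B3LYP-D3(BJ)/def2-SVP in the gas phase stands at 65.7 kcal/mol above the complex of the two partners; H1-C2 is 1.92 Å long (bond order 0.03), C1-C9 is 2.16 Å long (0.19), C1-H1 is 1.45 Å long (0.26), C2-C9 is 1.97 Å long (0.63).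

Where does the transition state lie? The transition state comes at 59% of the stretch of the path in which the bonds change. The blind forecast that the transition state would be central holds: judged by how far the bond changes have come, the transition state is central. How high is it? The calculation gives a 73.8 kcal/mol barrier in electronic energy above the complex of the two partners at B3LYP-D3(BJ)/def2-SVP in the gas phase. Beside it stands an 82.6 kcal/mol barrier in electronic energy above the complex of the two partners at ωB97M-V/def2-TZVP//B3LYP-D3(BJ)/def2-SVP in the gas phase. As for the height, the blind forecast of 58.0 kcal/mol for the barrier in electronic energy above the complex of the two partners at B3LYP-D3(BJ)/def2-SVP in the gas phase lies 15.8 kcal/mol under the calculated value.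

I go on past the saddle and look at the same four bonds again. 75% into the stretch of the path in which the bonds change, the electronic energy at B3LYP-D3(BJ)/def2-SVP in the gas phase stands at 49.3 kcal/mol above the complex of the two partners; H1-C2 is 1.12 Å long (bond order 0.70), C1-C9 is 1.94 Å long (0.64), C1-H1 is 2.21 Å long (0.01), C2-C9 is 2.19 Å long (0.14). The point at 75% of that stretch is not the path's end: its energy stands 50.2 kcal/mol above the minimum at the product end of the path. Then comes a reaction energy in electronic energy between the minima at the two ends of the path at B3LYP-D3(BJ)/def2-SVP in the gas phase that comes to -0.9 kcal/mol.

Do the bonds change together or one after the other? Along the path C1-C9 lags behind C1-H1. So the guess that C1-C9 would form first, with the shift of H1 lagging behind it, does not hold. On the sequence: the blind forecast that C1-C9 would change before C2-C9 along the path has the numbers leaning against it: they put C2-C9 ahead, though not by enough on every measure for a firm call. The forecast that the path would run in two stages does not hold: along the path the bonds change in one stage.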